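`CC(=O)[N-:8]/[N+:6](C)=[N:7]/C.c1cncc([C:1]#[CH:2])c1`

The question is which atoms of an azimine and an alkyne become bonded in this step, and where the step stands among others of its class.

An acetyl group sits on N8, a methyl group on N6, a second methyl group on N7, a pyridine ring on C1 and a hydrogen on C2, in the reaction `CC(=O)[N-:8]/[N+:6](C)=[N:7]/C.c1cncc([C:1]#[CH:2])c1>>CC(=O)[N:8]1[N:6](C)[N:7](C)[CH:2]=[C:1]1c1cccnc1`. As drawn, from left to right, this step is a 1,3-dipolar cycloaddition of an azimine to an alkyne.

On the left stand two molecules. The azimine is an open chain of three nitrogens, N8, N6 and N7, with N6 in the middle; N6 carries a formal positive charge and N8 a formal negative charge, and N6 is double-bonded to N7 and single-bonded to N8. The alkyne is a pyridine with an ethynyl group on the ring carbon meta to the ring nitrogen: C1 is bonded to that ring carbon, and C2 is the end of the chain. On the right stands one molecule, a neutral five-membered ring of N8, N6, N7, C2 and C1, carrying no formal charge. No bond breaks as drawn. N7-C2 is a new bond, joining the methyl-bearing end of the azimine to the hydrogen-bearing end of the alkyne. N8-C1 is the other new bond, joining the acetyl-bearing end of the azimine to the carbon that carries the pyridine ring. N7-N6 drops to a single bond, and C2-C1, triple in the alkyne, is a double bond in the ring.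

The geometries come from B3LYP-D3(BJ)/def2-SVP and stay the same at both levels; electronic energies in the gas phase are used throughout; a reaction energy is the difference between the separate, relaxed molecules of the two sides. At B3LYP/def2-SVP this step's reaction energy is -56.5 kcal/mol; at B3LYP-D3(BJ)/def2-SVP it is -66.0 kcal/mol: a shift of -9.5 kcal/mol. For this class (413 counted steps), the median shift is -8.1 kcal/mol, with eight of ten between -9.8 kcal/mol and -6.8 kcal/mol; this step, one of those counted, lies inside that span. With a further step of this class in hand, the class's rule gives its reaction energy at B3LYP-D3(BJ)/def2-SVP as the one at B3LYP/def2-SVP less 8.1 kcal/mol, give or take 1.7 kcal/mol (how far the span above reaches from its median); that margin is on the change of level alone. Applied to this step, the rule turns -56.5 kcal/mol into -64.6 kcal/mol (less 8.1 kcal/mol), against -66.0 kcal/mol at B3LYP-D3(BJ)/def2-SVP; 1.4 kcal/mol apart, inside the margin.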